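Five atoms make up the ring in which the bonds change, and the reaction as drawn shows which ones: `Br[C:9]#[N+:8][O-:2].FC(F)(F)Oc1cccc([CH:4]=[O:3])c1>>FC(F)(F)Oc1cccc([C@H:4]2[O:2][N:8]=[C:9](Br)[O:3]2)c1`. On the left, C9 carries the bromine and is joined to N8, and N8 carries O2; O2 bears the formal negative charge and N8 the formal positive one. The other partner is an aromatic aldehyde with a trifluoromethoxy group on the benzene ring, and its carbonyl unit supplies C4 and O3. Two bonds form, C9-O3 and O2-C4, and they close the ring on the right, where the hydrogen stays on C4 and the bromine on C9. O3-C4 drops to a single bond. C9-N8 is drawn triple on the left and double on the right.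

The step drawn here, read from left to right, is a 1,3-dipolar cycloaddition of a nitrile oxide to a carbonyl group.

One saddle point lies between these two ends, and its height can be quoted in several ways. How high is it in the plainest count? How far does the figure move as vibrational terms join the energy, and what does the choice of standard state do to it?

Every figure needs a convention, and here the level is ωB97M-V/def2-TZVP//B3LYP-D3(BJ)/def2-SVP in the gas phase, energies are told in electronic energy and a barrier is measured from the complex of the two partners, save where something else is named. The calculation finds a 17.0 kcal/mol barrier at ωB97M-V/def2-TZVP//B3LYP-D3(BJ)/def2-SVP in the gas phase, in electronic energy, above the complex of the two partners.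

The first addition is the zero-point energy. With it the saddle point has a 17.0 kcal/mol barrier at ωB97M-V/def2-TZVP//B3LYP-D3(BJ)/def2-SVP in the gas phase, in electronic energy with zero-point energy, above the complex of the two partners. At B3LYP-D3(BJ)/def2-SVP in the gas phase, electronic energy with zero-point energy in place of electronic energy moves the barrier, counted from the complex of the two partners, by 0.0 kcal/mol: the two values count as about the same.

Enthalpy is the next kind of energy to place. Its count comes to a 15.9 kcal/mol barrier at ωB97M-V/def2-TZVP//B3LYP-D3(BJ)/def2-SVP in the gas phase, in enthalpy, above the complex of the two partners. At B3LYP-D3(BJ)/def2-SVP in the gas phase, enthalpy in place of electronic energy lowers the barrier, counted from the complex of the two partners, by 1.1 kcal/mol.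

Free energy comes next, and the calculation reports an 18.4 kcal/mol barrier at ωB97M-V/def2-TZVP//B3LYP-D3(BJ)/def2-SVP in the gas phase, in free energy (harmonic, 1 atm), above the complex of the two partners. At B3LYP-D3(BJ)/def2-SVP in the gas phase, free energy (harmonic, 1 atm) in place of electronic energy raises the barrier, counted from the complex of the two partners, by 1.4 kcal/mol. The treatment of the low modes is the next choice, and it brings an 18.0 kcal/mol barrier at ωB97M-V/def2-TZVP//B3LYP-D3(BJ)/def2-SVP in the gas phase, in free energy (low modes after Grimme, 1 atm), above the complex of the two partners.

The standard state of a free energy for a dissolved species is the reference concentration at which that species is counted. That reference is the last choice on this scale. The harmonic treatment then gives an 18.4 kcal/mol barrier at ωB97M-V/def2-TZVP//B3LYP-D3(BJ)/def2-SVP in the gas phase, in free energy (harmonic, 1 M), above the complex of the two partners. The treatment of the low modes then gives an 18.0 kcal/mol barrier at ωB97M-V/def2-TZVP//B3LYP-D3(BJ)/def2-SVP in the gas phase, in free energy (low modes after Grimme, 1 M), above the complex of the two partners.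

The path leads on to the ring on the right. The step has a reaction energy of -35.1 kcal/mol at ωB97M-V/def2-TZVP//B3LYP-D3(BJ)/def2-SVP in the gas phase, in electronic energy, between the minima at the two ends of the path. The calculation also has a reaction energy of -23.6 kcal/mol at B3LYP-D3(BJ)/def2-SVP in the gas phase, in electronic energy, between the minima at the two ends of the path.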